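I start at the reactant end of the path, with the drawing and nothing else: `C[C:4]#[N+:9][CH-:5]/[C:2](C)=[C:7](/c1ccc(C#N)cc1)[CH3:3]>>C/[CH:4]=[N:9]/[CH:5]=[C:2](/C)[C:7](c1ccc(C#N)cc1)=[CH2:3]`. On the left, C4 carries a methyl group and a triple bond to N9, and N9 bears the formal plus charge. C4 bears no hydrogen on this side. N9 is joined to C5, a carbon with one hydrogen and the formal minus charge. C5 is joined to C2, which carries a methyl group and a double bond to C7. C7 carries a benzene ring that has a cyano group para to C7, and also the methyl carbon C3. H3 is one of the three hydrogens on C3.

The step drawn here, read from left to right, is a [1,6] shift of hydrogen from a methyl group, cis to the dipole on the far carbon of the vinyl group, to the nitrile carbon of a C-vinyl nitrile ylide, giving a 2-azatriene.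

Read the right side of the drawing and the former H3 sits on C4, while C3 is a methylene end. The chain between those two carbons runs C3, C7, C2, C5, N9, C4. H3-C3 breaks and H3-C4 forms. C3-C7 rises to a double bond, C7-C2 drops to a single bond, C2-C5 rises to a double bond and C4-N9 drops from a triple to a double bond. The right side carries no formal charges. The cyano group, the ring and the methyl groups on C2 and C4 are drawn alike on both sides. N9 stands between C4 and C5 on both sides.

Now to the calculation. For energies, unless something else is named, barriers are counted from the minimum at the reactant end of the path and given in electronic energy, in the gas phase, at B3LYP-D3(BJ)/def2-SVP. For bonds, the charges are IAO charges and the bond orders are of Wiberg's kind, in the IAO basis.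

Watch H3 between C3 and C4: at 25% of the stretch of the path in which the bonds change, the electronic energy at B3LYP-D3(BJ)/def2-SVP in the gas phase is 5.8 kcal/mol above the minimum at the reactant end of the path, with H3-C4 at 1.85 Å (bond order 0.10), H3-C3 at 1.13 Å (0.84).

H3 has to reach C4 across the chain. Where does the transition state lie? The transition state comes at 54% of the stretch of the path in which the bonds change. How far have the bond changes come there? Judged by how far the bond changes have come at the transition state, 40% on average (under 40% early, over 60% late), the transition state is central; the per cent of the stretch says where it lies on the way, which is another measure. The path runs in one stage. How high does the transition state stand? The climb comes out as a 9.2 kcal/mol barrier above the minimum at the reactant end of the path, in electronic energy at B3LYP-D3(BJ)/def2-SVP in the gas phase, set beside a 12.5 kcal/mol barrier above the minimum at the reactant end of the path, in electronic energy at ωB97M-V/def2-TZVP//B3LYP-D3(BJ)/def2-SVP in the gas phase.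

Look again at H3-C4 and H3-C3: at 95% of the stretch of the path in which the bonds change, the electronic energy at B3LYP-D3(BJ)/def2-SVP in the gas phase is 5.8 kcal/mol below the minimum at the reactant end of the path, with H3-C4 at 1.11 Å (bond order 0.86), H3-C3 at 1.98 Å (0.05). The point at 95% of that stretch is not the path's end: its energy stands 14.4 kcal/mol above the minimum at the product end of the path. The calculation gives a reaction energy that comes to -20.2 kcal/mol between the minima at the two ends of the path, in electronic energy at B3LYP-D3(BJ)/def2-SVP in the gas phase.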